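The question is which bonds change in `[H]/[N:7]=[CH:2]/C[CH:6](O)[CH2:3][NH2:9]>>O[CH:6]1C[CH:2]1[NH2:7].[NH:9]=[CH2:3]` and what barrier this step carries. C6-C2 and N7-H9 have to be made, and C6-C3 and N9-H9 have to be broken. A class means here the same pattern of bonds that form, break or change their order, between the same elements; its members are steps of two public data sets, computed anew.

The reactant `[H]/[N:7]=[CH:2]/C[CH:6](O)[CH2:3][NH2:9]` is one open chain of four carbons with a nitrogen at each end, and it carries no formal charge. At one end stands the imine group, with C2 doubly bonded to N7; C2 bears one hydrogen and N7 bears one hydrogen. C2 is joined to an unlabelled methylene carbon, and that methylene carbon is joined to C6. C6 bears a hydroxyl group and one hydrogen, and its remaining bond goes to C3. C3 is a methylene carbon that carries the amino group, whose nitrogen N9 bears two hydrogens, one of them H9.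

C6-C3 breaks, and this parts the chain into two molecules. The smaller one is `[CH2:3]=[NH:9]`: C3 and N9 alone, where C3-N9 rises to a double bond, C3 bears its two hydrogens and N9 bears one. The other is `[NH2:7][CH:2]1C[CH:6]1O`. In it the new bond C6-C2 closes a three-membered ring of C6, C2 and the unlabelled methylene carbon. C6 bears the hydroxyl group. C2-N7 drops to a single bond, and the new bond N7-H9 gives N7 its second hydrogen. C2 now bears an amino group. At the saddle point the reacting atoms C6, C2, N7, H9, N9 and C3 form a ring of six atoms.

Counted from the minimum at the reactant end of the path: electronic energies, gas phase, geometries from B3LYP-D3(BJ)/def2-SVP throughout. Between M06-2X/def2-TZVP and ωB97M-V/def2-TZVP this step's barrier moves by +1.6 kcal/mol: from 80.7 kcal/mol to 82.3 kcal/mol. Of its class 42 steps are computed alike: for them that move has a median of +0.7 kcal/mol, and eight of ten lie between -0.6 kcal/mol and +1.6 kcal/mol: this step lies at the upper edge of that span. A next step of this class computed alike: its barrier at M06-2X/def2-TZVP plus the class's median, give or take 1.3 kcal/mol, is what to expect at ωB97M-V/def2-TZVP: it held in eight of ten or more of these steps. For this step the sum is 81.4 kcal/mol and the barrier at ωB97M-V/def2-TZVP 82.3 kcal/mol: 0.9 kcal/mol apart, within the allowance; without the median added the miss is 1.6 kcal/mol; this step is itself among the 42 steps counted.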